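`CC[N:8]=[N+:5]=[N-:9].COC(=O)OC[C:1]#[CH:2]`

Look at one spot in this reaction: the group on N8 of the azide. Five groups are tried there: ethyl, vinyl, methyl, methoxymethyl and allyl. The partner stays the same in every case, the alkyne with its carbonate side chain. Take the ethyl member as your drawing: `CC[N:8]=[N+:5]=[N-:9].COC(=O)OC[C:1]#[CH:2]>>CC[n:8]1[n:5][n:9][c:1](COC(=O)OC)[cH:2]1`. What do all five share? Two bonds form, N8-C2 and N9-C1, and the product carries a five-membered ring made of N8, N5, N9, C1 and C2. C2 is the alkyne carbon that bears hydrogen, and C1 bears the side chain.

What differs, then? Set `C=C[N:8]=[N+:5]=[N-:9]`, `C[N:8]=[N+:5]=[N-:9]`, `COC[N:8]=[N+:5]=[N-:9]` and `C=CC[N:8]=[N+:5]=[N-:9]` beside the azide of your drawing. Every change sits on N8, the atom that bonds to C2. How do you group the members? Look at the carbon joined to N8. In the vinyl member it is a carbon of a double bond. In the other four it has single bonds alone. Among those four, the ethyl and methyl members hold only carbon and hydrogen in the group, the methoxymethyl member has an oxygen on that carbon, and the allyl member has a double bond starting at the next carbon.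

Two questions are open. How high is the barrier for each group, and which other quantity changes along with it?

You need the convention for energies here: unless something else is named, an energy here is an electronic energy at ωB97M-V/def2-TZVP on geometries from B3LYP-D3(BJ)/def2-SVP in the gas phase and a barrier is counted from the separated molecules. How high are the barriers? In rising order of the barrier in electronic energy above the separated molecules at ωB97M-V/def2-TZVP//B3LYP-D3(BJ)/def2-SVP in the gas phase: the methoxymethyl member, 16.9 kcal/mol, and the allyl member, 17.0 kcal/mol, and the ethyl member, 17.0 kcal/mol, and the methyl member, 17.4 kcal/mol, about the same; the vinyl member, 18.7 kcal/mol. The five members span a range of 1.8 kcal/mol between the lowest and the highest value of the barrier in electronic energy above the separated molecules at ωB97M-V/def2-TZVP//B3LYP-D3(BJ)/def2-SVP in the gas phase in the series.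

Take one quantity at a time, starting with a distance. How far apart are N9 and C1 at the saddle point? In rising order of the length of N9-C1 at the transition state: the vinyl member, 2.18 Å; the allyl member, 2.23 Å, and the methyl member, 2.23 Å, and the methoxymethyl member, 2.24 Å, and the ethyl member, 2.25 Å, about the same.

Now the reaction energy, member by member. The calculation gives a reaction energy for the ethyl member of -79.7 kcal/mol in electronic energy between the separate, relaxed molecules of the two sides at ωB97M-V/def2-TZVP//B3LYP-D3(BJ)/def2-SVP in the gas phase. Beside it stands a reaction energy for the vinyl member of -75.9 kcal/mol in electronic energy between the separate, relaxed molecules of the two sides at ωB97M-V/def2-TZVP//B3LYP-D3(BJ)/def2-SVP in the gas phase. Then comes a reaction energy for the methyl member of -79.5 kcal/mol in electronic energy between the separate, relaxed molecules of the two sides at ωB97M-V/def2-TZVP//B3LYP-D3(BJ)/def2-SVP in the gas phase. After that you have a reaction energy for the methoxymethyl member of -78.5 kcal/mol in electronic energy between the separate, relaxed molecules of the two sides at ωB97M-V/def2-TZVP//B3LYP-D3(BJ)/def2-SVP in the gas phase. Add to these a reaction energy for the allyl member of -79.1 kcal/mol in electronic energy between the separate, relaxed molecules of the two sides at ωB97M-V/def2-TZVP//B3LYP-D3(BJ)/def2-SVP in the gas phase.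

Turn to the bonds themselves. The charges are IAO charges and the bond orders are of Wiberg's kind, in the IAO basis, at B3LYP-D3(BJ)/def2-SVP. How far have the new bonds come at the saddle point? The transition state is early in all five members. You can put a figure on that: on average the two forming bonds stand at 22% of their change in bond order at the transition state of the vinyl member, and on average the two forming bonds stand at 21% of their change in bond order at the transition state of the methyl member.

Do the two new bonds keep pace with each other? N8-C2 and N9-C1 are about equally far along at the transition state of the vinyl member, and at the transition state of the methoxymethyl member, N8-C2 and N9-C1 are about equally far along. And in figures? You find a synchronicity of 0.91 at the transition state of the methoxymethyl member, a synchronicity of 0.92 at the transition state of the ethyl member and a synchronicity of 0.93 at the transition state of the allyl member. Beside them stand a synchronicity of 0.94 at the transition state of the methyl member and a synchronicity of 0.98 at the transition state of the vinyl member.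

Finally, the atom that carries the group. What charge does N8 hold? The calculation has a charge of -0.22 e on N8 at the transition state of the methoxymethyl member, a charge of -0.18 e on N8 at the transition state of the methyl member and a charge of -0.16 e on N8 at the transition state of the vinyl member. Completing the five are a charge of -0.19 e on N8 at the transition state of the ethyl member and a charge of -0.19 e on N8 at the transition state of the allyl member.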